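Which of the two new ring bonds is out in front when this ketene meets this alkyne? The reaction as drawn is `O=[C:6]=[C:3](Cl)Cl.FC[C:7]#[CH:9]>>O=[C:6]1[C:3](Cl)(Cl)[CH:9]=[C:7]1CF`. The step drawn here, read from left to right, is a [2+2] cycloaddition of a ketene with an alkyne to a cyclobutenone. Partner A is `O=[C:6]=[C:3](Cl)Cl`, which bears C3 and C6, and partner B is `[CH:9]#[C:7]CF`, which bears C7 and C9.

Start with the drawing. In partner A, C6 carries the oxygen and is double-bonded to C3, and C3 carries both chlorines. In partner B, C7 carries the fluoromethyl group and is triple-bonded to C9, which carries a hydrogen. Two bonds form: C3-C9 and C6-C7. C3-C6 drops to a single bond, and C7-C9 ends as a double bond. The product is a four-membered ring. That leaves three things to ask as a bench chemist. Do the two new bonds grow in step? Where does the transition state lie between the two ends? Which partner hands electrons to the other?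

Begin with the distances in the optimised structure, which has C3-C9 at 2.82 Å and C6-C7 at 1.76 Å at the transition state. The yardstick is C3-C9 at 1.51 Å at the product end of the path and C6-C7 at 1.50 Å. Distances give a feel for the geometry, and bond orders put a scale on progress. Bond orders are Wiberg bond orders in the IAO basis and charges are IAO charges, at B3LYP-D3(BJ)/def2-SVP. C3-C9 has made 14% of its change in bond order at the transition state, while C6-C7 has made 52% of its change in bond order. C6-C7 is further along than C3-C9 at the transition state.

What of the two bonds that have to give way? The same structure has a C3-C6 bond order of 1.41 at the transition state and a C7-C9 bond order of 2.32. Putting the new bonds on one scale, on average the two forming bonds stand at 33% of their change in bond order, and this is an early transition state.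

Now the electrons. Partner A has taken up 0.25 e of charge at the transition state, and partner B has given up 0.25 e of charge at the transition state. Atom by atom, the carbonyl carbon of partner A shows 0.43 e on C6 at the reactant end of the path against 0.30 e on C6 at the transition state.

What does all this cost? The level is M06-2X/def2-TZVP//B3LYP-D3(BJ)/def2-SVP in the gas phase, the energies are given in electronic energy and a barrier is counted from the separated molecules, unless something else is named. The calculation gives a barrier of 20.1 kcal/mol above the separated molecules, in electronic energy at M06-2X/def2-TZVP//B3LYP-D3(BJ)/def2-SVP in the gas phase. And where does the step end? The ring closes with a reaction energy that comes to -52.5 kcal/mol between the separate, relaxed molecules of the two sides, in electronic energy at M06-2X/def2-TZVP//B3LYP-D3(BJ)/def2-SVP in the gas phase.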